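`CC[B:3](CC)[C@@H:6]1[CH:9]=[CH:2][C:1](C)=[CH:7]1`

The question asks how high the barrier is for a boron group to pass from one ring carbon to a neighbouring ring carbon in a methyl-substituted cyclopentadiene, and what number each level of theory returns for that same saddle point.

The boron atom B3 carries two ethyl groups and sits on C6, the one ring carbon that has a hydrogen and stands in neither double bond. The ring neighbours of C6 are C9 and C7, and both are alkene carbons. C9-C2 and C1-C7 are drawn double, C2-C1 is drawn single between them, and C1 carries the methyl group. The five-membered ring therefore has the boron on one side and the methyl group on the far side. The reaction as drawn is `CC[B:3](CC)[C@@H:6]1[CH:9]=[CH:2][C:1](C)=[CH:7]1>>CC[B:3](CC)[C@H:9]1[CH:6]=[CH:7][C:1](C)=[CH:2]1`. B3-C9 forms and B3-C6 breaks. C6-C7 rises to a double bond, and so does C2-C1, while C9-C2 and C1-C7 drop to single bonds. The step drawn here, read from left to right, is a [1,5]-sigmatropic shift of a boryl group around a cyclopentadiene ring. The two sides of this step are mirror images of one molecule, which a drawing without stereo marks does not show: the step is degenerate.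

How high is the saddle point between the two sides, and what becomes of that number when other levels are applied? The saddle point and the minima on both sides were optimised at B3LYP-D3(BJ)/def2-SVP, and every other level here is a single point on those geometries. The setting, unless another is named: electronic energy, B3LYP-D3(BJ)/def2-SVP, the gas phase, with a barrier measured from the reactant at its lowest located minimum.

The passage of the boron group costs a 5.1 kcal/mol barrier in electronic energy above the reactant at its lowest located minimum at B3LYP-D3(BJ)/def2-SVP in the gas phase. Another basis set under the same name of method gives a 5.2 kcal/mol barrier in electronic energy above the reactant at its lowest located minimum at B3LYP-D3(BJ)/6-31G(d)//B3LYP-D3(BJ)/def2-SVP in the gas phase. A third basis set gives a 5.9 kcal/mol barrier in electronic energy above the reactant at its lowest located minimum at B3LYP-D3(BJ)/def2-TZVP//B3LYP-D3(BJ)/def2-SVP in the gas phase. A change of method, with the basis set of the geometry kept, gives a 2.5 kcal/mol barrier in electronic energy above the reactant at its lowest located minimum at PBE0-D3(BJ)/def2-SVP//B3LYP-D3(BJ)/def2-SVP in the gas phase. The remaining level differs in method and basis set at once and gives a 4.8 kcal/mol barrier in electronic energy above the reactant at its lowest located minimum at ωB97M-V/def2-TZVP//B3LYP-D3(BJ)/def2-SVP in the gas phase.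

Now the two ends of the step, with the boron on C6 at one end and on C9 at the other. The geometry's own level returns a reaction energy that comes to 0.0 kcal/mol in electronic energy between the reactant and the product, each at its lowest located minimum at B3LYP-D3(BJ)/def2-SVP in the gas phase. The second method named above returns a reaction energy that comes to 0.0 kcal/mol in electronic energy between the reactant and the product, each at its lowest located minimum at PBE0-D3(BJ)/def2-SVP//B3LYP-D3(BJ)/def2-SVP in the gas phase. The third returns a reaction energy that comes to 0.0 kcal/mol in electronic energy between the reactant and the product, each at its lowest located minimum at ωB97M-V/def2-TZVP//B3LYP-D3(BJ)/def2-SVP in the gas phase.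

What size does each shift in the barrier have against the geometry's own level? Taking the levels in the same order, for the first basis set, set against B3LYP-D3(BJ)/def2-SVP, B3LYP-D3(BJ)/6-31G(d)//B3LYP-D3(BJ)/def2-SVP moves the barrier, counted from the reactant at its lowest located minimum, by 0.1 kcal/mol: the two values count as about the same; both barriers are in electronic energy in the gas phase. For the next basis set, set against B3LYP-D3(BJ)/def2-SVP, B3LYP-D3(BJ)/def2-TZVP//B3LYP-D3(BJ)/def2-SVP moves the barrier, counted from the reactant at its lowest located minimum, by 0.8 kcal/mol: the two values count as about the same; both barriers are in electronic energy in the gas phase. For the change of method, set against B3LYP-D3(BJ)/def2-SVP, PBE0-D3(BJ)/def2-SVP//B3LYP-D3(BJ)/def2-SVP lowers the barrier, counted from the reactant at its lowest located minimum, by 2.6 kcal/mol; both barriers are in electronic energy in the gas phase. For the remaining level, set against B3LYP-D3(BJ)/def2-SVP, ωB97M-V/def2-TZVP//B3LYP-D3(BJ)/def2-SVP moves the barrier, counted from the reactant at its lowest located minimum, by 0.3 kcal/mol: the two values count as about the same; both barriers are in electronic energy in the gas phase.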